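One bond has to break in `C[C@@H:4]1[O:2][CH:5]=[C:7]1C1CC1>>C/[CH:4]=[C:7](\C1CC1)[CH:5]=[O:2]`, and that is O2-C4. Nothing new forms as drawn, but three bonds have to change: O2-C5 rises to a double bond, C7-C4 rises to a double bond, and C5-C7 drops to a single bond. The starting material is a four-membered ring holding one oxygen. C4 carries a methyl group and C7 carries a cyclopropyl group, and both groups stay on those carbons in the open-chain product, where C5 ends up as the aldehyde carbon.

The step drawn here, read from left to right, is a four-electron ring opening of a 2H-oxete.

How far has O2-C4 stretched at the transition state, and how far have the other three bonds come by then? The optimised structures start with O2-C4 measuring 1.48 Å at the reactant end of the path and arrive at O2-C4 measuring 1.98 Å at the transition state. For the bonding picture, bond orders are Wiberg bond orders in the IAO basis and charges are IAO charges, at B3LYP-D3(BJ)/def2-SVP. The saddle point carries an O2-C4 bond order of 0.52 at the transition state, an O2-C5 bond order of 1.37 and a C7-C4 bond order of 1.21, along with a C5-C7 bond order of 1.49. In terms of progress, O2-C4 has made 46% of its change in bond order.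

Does charge pile up on the two atoms that are parting? The calculation has O2 going from a charge of -0.38 e on O2 at the reactant end of the path to a charge of -0.43 e on O2 at the transition state. C4 goes from a charge of 0.12 e on C4 at the reactant end of the path to a charge of 0.10 e on C4 at the transition state.

Where does this point sit between starting material and product? This is a central transition state, and the path has a single stage.

How high is the climb, and where does it end? The level is ωB97M-V/def2-TZVP//B3LYP-D3(BJ)/def2-SVP in the gas phase and the energies are given in electronic energy, unless something else is named; a barrier is counted from the minimum at the reactant end of the path. The step faces a barrier in electronic energy above the minimum at the reactant end of the path at ωB97M-V/def2-TZVP//B3LYP-D3(BJ)/def2-SVP in the gas phase that comes to 26.9 kcal/mol. The path closes with a reaction energy of -22.3 kcal/mol in electronic energy between the minima at the two ends of the path at ωB97M-V/def2-TZVP//B3LYP-D3(BJ)/def2-SVP in the gas phase.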